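`C[N+:3](=[CH2:9])[N-:5]C(=O)C(F)(F)F.O=[N+]([O-])[CH:4]=[CH2:2]`

We have two bonds to make, C9-C4 and N5-C2, in the reaction `C[N+:3](=[CH2:9])[N-:5]C(=O)C(F)(F)F.O=[N+]([O-])[CH:4]=[CH2:2]>>C[N:3]1[CH2:9][C@@H:4]([N+](=O)[O-])[CH2:2][N:5]1C(=O)C(F)(F)F`. No bond breaks as drawn. C9-N3 drops to a single bond, and C4-C2 drops to a single bond. As drawn, from left to right, this step is a 1,3-dipolar cycloaddition of an azomethine imine to an alkene.

Let us read the partners atom by atom. In the dipole, `C[N+:3](=[CH2:9])[N-:5]C(=O)C(F)(F)F`, N3 carries the formal positive charge, a methyl group and the double bond to the methylene carbon C9. N5 is bonded to N3, carries the formal negative charge and holds the trifluoroacetyl group. In the alkene, `O=[N+]([O-])[CH:4]=[CH2:2]`, C4 bears the nitro group and C2 is the methylene end. So C9 meets the carbon with the nitro group, and N5 meets the methylene end. Each partner brings two of the atoms that bond: C9 and N5 from the dipole, C4 and C2 from the alkene. N3 forms no new bond; it stands between C9 and N5 and ends up in the ring. Going round that ring we pass N3, C9, C4, C2, N5 and come back to N3. The product as drawn, `CN1C[C@@H]([N+](=O)[O-])CN1C(=O)C(F)(F)F`, has a ring of five atoms, with the methyl group on one ring nitrogen, the trifluoroacetyl group on the other and the nitro group on a ring carbon. The transition state on this path has the endo shape.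

Now we need a common language for the numbers. Energies are given in electronic energy at B3LYP-D3(BJ)/def2-SVP in the gas phase and a barrier is counted from the complex of the two partners, unless something else is named. By bond order is meant the Wiberg bond order in the IAO basis.

We walk the calculated path from the reactant end, with our eyes on the pairs C9 and C4, N5 and C2. The point at 26% of the stretch of the path in which the bonds change has an electronic energy at B3LYP-D3(BJ)/def2-SVP in the gas phase of 3.6 kcal/mol above the complex of the two partners, with 2.57 Å for C9-C4 (bond order 0.13), 2.25 Å for N5-C2 (0.23).

Where does the transition state lie? 44% of the stretch of the path in which the bonds change lies before the transition state. How far have the forming bonds changed there? The two forming bonds have made 31% of their change in bond order at the transition state, on average: by that measure (under 40% early, over 60% late) it is early; where it lies on the way, in per cent of the stretch, is another measure. How high does it stand? The calculation gives a barrier that comes to 5.0 kcal/mol in electronic energy above the complex of the two partners at B3LYP-D3(BJ)/def2-SVP in the gas phase. Beside it stands a barrier that comes to 8.5 kcal/mol in electronic energy above the complex of the two partners at ωB97M-V/def2-TZVP//B3LYP-D3(BJ)/def2-SVP in the gas phase. Along the path the bonds change in one stage.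

We keep our eyes on C9-C4 and N5-C2 and walk on. The point at 100% of the stretch of the path in which the bonds change has an electronic energy at B3LYP-D3(BJ)/def2-SVP in the gas phase of 29.3 kcal/mol below the complex of the two partners, with 1.62 Å for C9-C4 (bond order 0.92), 1.56 Å for N5-C2 (0.92). From the point at 100% of that stretch the energy has 6.4 kcal/mol yet to fall to the minimum at the product end of the path. The path as a whole has a -35.7 kcal/mol reaction energy in electronic energy between the minima at the two ends of the path at B3LYP-D3(BJ)/def2-SVP in the gas phase.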